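`O=[N+]([O-])c1cccc([C:3]#[N+:5][O-:7])c1.C[C:2](F)=[CH2:1]`

Student: Which bonds change when these two molecules join, and in what order?

Tutor: Start with the ring of five atoms in which the bonds change: C3, N5 and O7 from one molecule, C1 and C2 from the other. Here is the reaction as drawn, with those atoms labelled: `O=[N+]([O-])c1cccc([C:3]#[N+:5][O-:7])c1.C[C:2](F)=[CH2:1]>>C[C@:2]1(F)[O:7][N:5]=[C:3](c2cccc([N+](=O)[O-])c2)[CH2:1]1`. The step drawn here, read from left to right, is a 1,3-dipolar cycloaddition of a nitrile oxide to an alkene.

Let us take the two molecules one at a time. In `O=[N+]([O-])c1cccc([C:3]#[N+:5][O-:7])c1`, C3 is drawn with a triple bond to N5, and N5 carries O7. C3 also bears a benzene ring, and that ring carries a nitro group in the meta position. In `[CH2:1]=[C:2](C)F`, C1 is a methylene end joined by a double bond to C2, and C2 carries a fluorine atom and a methyl group.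

Now read the right-hand side, `C[C@@:2]1(F)[CH2:1][C:3](c2cccc([N+](=O)[O-])c2)=[N:5][O:7]1`, by walking round its ring. From C3 go to N5, then to O7, then to C2, then to C1, and back to C3. Two bonds form: C3-C1 and O7-C2. C1-C2 drops to a single bond. C3-N5 is drawn triple on the left and double on the right. The fluorine atom and the methyl group stay on C2, and the benzene ring stays on C3.

Two conventions hold for all the numbers that come next. What follows is electronic energy at B3LYP-D3(BJ)/def2-SVP in the gas phase wherever nothing else is named, with each barrier counted from the complex of the two partners. Also, the charges are IAO charges and the bond orders are of Wiberg's kind, in the IAO basis.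

Now we can walk along the path. Where does the transition state lie? The transition state comes at 26% of the stretch of the path in which the bonds change. How far have the bond changes come there? Judged by how far the bond changes have come at the transition state, 23% on average (under 40% early, over 60% late), the transition state is early; the per cent of the stretch says where it lies on the way, which is another measure.

Look at the two new contacts at that point, C3 to C1 and O7 to C2. 26% into the stretch of the path in which the bonds change, the electronic energy at B3LYP-D3(BJ)/def2-SVP in the gas phase stands at 17.3 kcal/mol above the complex of the two partners; C3-C1 is 2.23 Å long (bond order 0.28), O7-C2 is 2.44 Å long (0.16). The climb from the complex comes out as a 17.3 kcal/mol barrier in electronic energy above the complex of the two partners at B3LYP-D3(BJ)/def2-SVP in the gas phase. Beside it stands a 19.0 kcal/mol barrier in electronic energy above the complex of the two partners at ωB97M-V/def2-TZVP//B3LYP-D3(BJ)/def2-SVP in the gas phase.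

Do C3-C1 and O7-C2 change together or one after the other? Along the path C3-C1 changes before O7-C2. In numbers, C3-C1 reaches half of its change at 39% of the stretch of the path in which the bonds change, and O7-C2 reaches half of its change at 59% of that stretch. Along the path the bonds change in one stage.

Look once more at C3-C1 and O7-C2, near the close of that stretch. 97% into the stretch of the path in which the bonds change, the electronic energy at B3LYP-D3(BJ)/def2-SVP in the gas phase stands at 35.0 kcal/mol below the complex of the two partners; C3-C1 is 1.54 Å long (bond order 0.99), O7-C2 is 1.59 Å long (0.83). The point at 97% of that stretch is not the path's end: its energy stands 8.7 kcal/mol above the minimum at the product end of the path. Overall the path has a reaction energy in electronic energy between the minima at the two ends of the path at B3LYP-D3(BJ)/def2-SVP in the gas phase that comes to -43.7 kcal/mol. This step's reaction energy is better taken from ωB97M-V/def2-TZVP, which on the same geometries gives -54.3 kcal/mol.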